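What sits on the atoms that react? Read it off the reaction as drawn: `C[N:4]1[C:5](=[O:6])[C:10](=[O:8])[C:1](C(F)(F)F)=[C:3]1C(F)(F)F>>C/[N:4]=[C:3](\C(F)(F)F)[C:1](C(F)(F)F)=[C:10]=[O:8].[C-:5]#[O+:6]`. As drawn, from left to right, this step is a loss of carbon monoxide from a pyrrole-2,3-dione to an imidoylketene. The reactant is a five-membered ring of N4, C5, C10, C1 and C3. N4 carries a methyl group and is bonded to C5 and C3. C5 carries O6 as a carbonyl oxygen, C10 carries O8 in the same way, and these two carbonyl carbons are bonded to each other. C1 and C3 each carry a trifluoromethyl group, and the ring's one carbon-carbon double bond joins them. Which bonds must break? Two of them: N4-C5 and C5-C10, the two ring bonds at C5. C5 and O6 end up as a molecule of their own, carbon monoxide, drawn with a triple bond, a negative formal charge on C5 and a positive one on O6. What becomes of the rest? It is an open chain running from the methyl group through N4, C3 and C1 to C10 and O8. N4-C3 rises to a double bond. C1-C3 drops to a single bond. C10-C1 rises to a double bond, and C10 stands between C1 and O8 with two double bonds, the ketene unit of the product. Every barrier here is an electronic energy at B3LYP-D3(BJ)/def2-SVP; the geometries are those optimised in the gas phase, and a solvent model enters by single-point energies on them; the zero of every barrier is the reactant at its lowest located minimum. For this step a barrier of 51.4 kcal/mol in a conductor-like polarizable continuum model of acetonitrile stands beside one of 53.2 kcal/mol in the SMD (solvation model based on density) continuum model of acetonitrile; that makes a shift of +1.8 kcal/mol. Across the 245 steps counted in this class, this change of model moves the barrier by +1.6 kcal/mol in the median; +1.3 kcal/mol to +1.9 kcal/mol covers eight of ten steps; this step, itself counted, lies within that span. Where a further step of this class comes in, the estimate of the barrier in the SMD model of acetonitrile is the value in the conductor-like model of acetonitrile plus 1.6 kcal/mol, the margin being 0.3 kcal/mol, the span's greatest distance from the median; the margin takes up the spread of the shift: how near a continuum model comes to a real solvent is another matter. Worked through for this step, 51.4 kcal/mol plus 1.6 kcal/mol equals 53.0 kcal/mol; the calculation in the SMD model of acetonitrile gives 53.2 kcal/mol; the gap, 0.2 kcal/mol, lies inside the margin; had nothing been added, 1.8 kcal/mol would lie between the two.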